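Student: From the drawings alone, how close can a forecast come to the transition state and barrier of this fragmentation?

The forecaster could see the structures, the list of bonds that change, and what was asked; it saw no length, no bond order and no energy. The reactant is `C=[C:3](C)[CH2:8][N:6](C)[CH:5]=O`, and the products are `C[N:6]=[CH2:8]` and `C=[C:3](C)[CH:5]=O`. In the reactant the formyl carbon C5 sits on the nitrogen N6, and the methylene carbon C8 links N6 to the alkene carbon C3. Set beside the products, C3-C5 forms, C8-C3 breaks and N6-C5 breaks, while C8-N6 rises to a double bond. At the saddle point the four reacting atoms C3, C8, N6 and C5 make a ring of four atoms.

The forecaster reasoned that a four-membered exchange of sigma bonds is disfavoured by orbital symmetry, so that the transition state should be strongly distorted. It reasoned that the conjugation of the amide would be given up and that no good leaving group or stabilised ion could offer relief, so it expected a high barrier. The forecaster thought that swapping an amide for an enal and an imine should cost or return little energy, and it concluded that the transition state would be central. The breaking bonds were expected to be stretched but not severed. The forecaster argued that C8-C3 should be the longer of the two, since carbon-nitrogen bonds were thought to be intrinsically shorter and the nitrogen was expected to keep some conjugation to the carbonyl.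

The RGD1 data set reports no path followed from this saddle point at a DFT level; it assigned the saddle point to this reaction with a trained classifier. The saddle point and the energies are the set's: electronic energies at B3LYP-D3/TZVP in the gas phase, each side as the set optimised it, each molecule on its own. Ours, at B3LYP-D3(BJ)/def2-SVP on the set's geometries, are the bond orders (Wiberg, IAO basis) and the IAO charges.

Take the geometry of the ring before anything else. The optimised saddle point has C8-C3 measuring 2.07 Å at the transition state. On that carbon-carbon distance, the forecast of 2.15 Å for C8-C3 is 0.08 Å longer than the calculated value and counts as a hit. The bond from the nitrogen to the formyl carbon comes next, with N6-C5 measuring 1.65 Å. The forecast of 1.95 Å for N6-C5 is 0.30 Å longer than the calculated value. The new bond appears with C3-C5 measuring 1.85 Å.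

The bond orders say how far each bond has changed in that one picture: C8-C3 has made 63% of its change in bond order, and N6-C5 has made 45% of its change in bond order. For the forming bond, C3-C5 has made 53% of its change in bond order. Across the set, the three forming and breaking bonds have made 54% of their change in bond order on average. As to where the saddle point stands between the two sides, the blind forecast that the transition state would be central holds: the saddle point is central.

Now the energies. The calculation gives a reaction energy of 32.3 kcal/mol. At this level, with the products separate, that is further uphill than the forecaster's guess that the swap would cost or return little energy. For the way back there is a reverse barrier above the separate products that comes to 63.7 kcal/mol. In the forward direction the saddle point stands as a 95.9 kcal/mol barrier above the reactant. Here the blind forecast of 68.0 kcal/mol for the barrier lies 27.9 kcal/mol under the calculated value.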